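The step for the 2-furyl member is drawn as `c1ccc([C:6]#[N+:9][CH2-:8])cc1.C[C:2]#[C:7]c1ccco1>>C[C:2]1=[C:7](c2ccco2)[C:6](c2ccccc2)=[N:9][CH2:8]1`. In `c1ccc([C:6]#[N+:9][CH2-:8])cc1` a phenyl ring sits on C6, C6 is triply bonded to the positively charged N9, and N9 carries C8, a methylene end with a formal negative charge. The alkyne `C[C:2]#[C:7]c1ccco1` bears a methyl group on C2 and the 2-furyl ring on C7. Two bonds form, C6-C7 and C8-C2, in every member. The product `CC1=C(c2ccco2)C(c2ccccc2)=NC1` carries a five-membered ring of four carbons and one nitrogen.

Only the group on C7 varies, and it stands directly on a carbon that takes up a new bond. Three members put a ring on C7. In the 2-furyl member the attachment carbon is bonded to the ring oxygen. In the 3-furyl member, `C[C:2]#[C:7]c1ccoc1`, one ring carbon lies between the attachment carbon and the oxygen. In the oxazol-2-yl member, `C[C:2]#[C:7]c1ncco1`, the attachment carbon stands between the ring oxygen and the ring nitrogen. The cyanomethyl member, `C[C:2]#[C:7]CC#N`, stands apart as drawn: a methylene group separates its cyano group from C7.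

The forecaster reasoned that the barrier would depend mainly on how well the alkyne would accept electron density. It reasoned that a ring joined directly to C7 would lower the empty orbital of the alkyne and would delocalize charge developing at C7. The oxazol-2-yl group should give the lowest barrier, because its ring nitrogen would act as an acceptor. The 2-furyl group should come next, because attachment at the alpha carbon would give strong conjugation. The 3-furyl group should sit higher, because conjugation through the beta position would be weaker. The cyanomethyl group should have the highest barrier, because its saturated methylene would insulate the triple bond.

Here the level is ωB97M-V/def2-TZVP//B3LYP-D3(BJ)/def2-SVP in the gas phase, energies are told in electronic energy and a barrier is measured from the complex of the two partners, save where something else is named. Now the barriers. The blind forecast that the barriers would rise in the order the oxazol-2-yl member, the 2-furyl member, the 3-furyl member and the cyanomethyl member does not hold: in rising order of the barrier in electronic energy above the complex of the two partners at ωB97M-V/def2-TZVP//B3LYP-D3(BJ)/def2-SVP in the gas phase: the oxazol-2-yl member, 12.5 kcal/mol; the 2-furyl member, 14.1 kcal/mol, and the cyanomethyl member, 14.4 kcal/mol, about the same; the 3-furyl member, 16.5 kcal/mol. These values give a range of 4.0 kcal/mol between the lowest and the highest value of the barrier in electronic energy above the complex of the two partners at ωB97M-V/def2-TZVP//B3LYP-D3(BJ)/def2-SVP in the gas phase in the series.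

By bond order is meant the Wiberg bond order in the IAO basis, at B3LYP-D3(BJ)/def2-SVP. The next question concerns the two new bonds at the saddle point. The transition state is early in all four members. C6-C7 at the transition state of the cyanomethyl member, 2.45 Å, and C8-C2, 2.46 Å, are about the same. The ring members begin with 2.48 Å for C6-C7 and 2.45 Å for C8-C2 at the transition state of the 2-furyl member. C8-C2 at the transition state of the 3-furyl member, 2.43 Å, is shorter than C6-C7, 2.49 Å, and C6-C7 at the transition state of the oxazol-2-yl member, 2.50 Å, is longer than C8-C2, 2.43 Å. In terms of bond order, C6-C7 has covered 17% of the way to its product bond order at the transition state of the 3-furyl member, and C8-C2 has covered 22% of the way to its product bond order. C8-C2 and C6-C7 are about equally far along at the transition state of the 3-furyl member.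

Now the reaction energies. The calculation gives a reaction energy for the oxazol-2-yl member of -90.7 kcal/mol in electronic energy between the minima at the two ends of the path at ωB97M-V/def2-TZVP//B3LYP-D3(BJ)/def2-SVP in the gas phase. Beside it stands a reaction energy for the cyanomethyl member of -90.0 kcal/mol in electronic energy between the minima at the two ends of the path at ωB97M-V/def2-TZVP//B3LYP-D3(BJ)/def2-SVP in the gas phase. Next comes a reaction energy for the 2-furyl member of -89.1 kcal/mol in electronic energy between the minima at the two ends of the path at ωB97M-V/def2-TZVP//B3LYP-D3(BJ)/def2-SVP in the gas phase. The fourth value is a reaction energy for the 3-furyl member of -87.7 kcal/mol in electronic energy between the minima at the two ends of the path at ωB97M-V/def2-TZVP//B3LYP-D3(BJ)/def2-SVP in the gas phase. Does the reaction energy go along with the barrier here?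

Among the four members, in every pair that differs in both, the lower barrier in electronic energy above the complex of the two partners at ωB97M-V/def2-TZVP//B3LYP-D3(BJ)/def2-SVP in the gas phase goes with the lower reaction energy between the minima at the two ends of the path; in one further pair the barrier differs though the reaction energy does not.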